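Let us put the drawing on the board: `c1cccc2c1ccc(c2O)C(=O)N(C[CH:1]=[CH2:2])c1[c:5]cc(cc1Cl)N=C=S>>[C@@H:1]1([c:5]2c(N(C1)C(c1ccc3c(cccc3)c1O)=O)c(Cl)cc(c2)N=C=S)[CH2:2]`. C5 is a ring carbon of the aryl group and carries the unpaired electron. Its neighbour in the ring bears the amide nitrogen, and that nitrogen-bearing carbon has the chlorine-bearing carbon as its other ring neighbour. The isothiocyanate group sits on the same ring, para to the nitrogen. The amide nitrogen also carries the allyl group: a methylene links it to C1, and C1 is double-bonded to the terminal C2. The carbonyl on that nitrogen leads to the hydroxynaphthyl group. The step is a closure of a five-membered ring by an aryl radical at an allyl group. C1-C5 forms, and C2-C1 becomes a single bond. In the product the unpaired electron stands on C2, outside the new ring.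

What should we look for from the structures alone? The forecaster reasoned that an aryl radical would be very reactive. A strong sigma bond gained for an alkene pi bond should make the step strongly exothermic. The forecaster inferred an early transition state, with the forming bond long. It expected the main cost of the barrier to be rotating the allyl arm into the attacking position.

Now the saddle point. The computed structure shows C1-C5 of length 2.28 Å at the transition state. The forecast of 2.30 Å for C1-C5 ended up 0.02 Å too long. The closed ring has C1-C5 measuring 1.52 Å at the product end. The alkene carbons show C2-C1 measuring 1.32 Å at the reactant end of the path, C2-C1 at 1.35 Å at the saddle point and C2-C1 at 1.48 Å at the end of the path.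

To talk about height, we fix our terms: barriers start from the minimum at the start of the path, in gas-phase electronic energy. The origin of the coordinates and energies is the neural network potential OrbMol v2. The climb comes out as a barrier of 3.7 kcal/mol. The blind forecast of 6.5 kcal/mol for the barrier proved 2.8 kcal/mol too high. And where does the step finish? We arrive at a -31.9 kcal/mol reaction energy, between the minima at either end. One initial conformer stands behind the barrier. The potential mimics ωB97M-V with def2-TZVPD.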